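`CC[C@H:4]1[C:7](=O)[CH:2]=[C:5]1Cl`

What happens to the bonds C7-C4, C7-C2, C5-C4 and C2-C5 in `CC[C@H:4]1[C:7](=O)[CH:2]=[C:5]1Cl>>CC/[CH:4]=[C:5](/Cl)[CH:2]=[C:7]=O`, and how high is the barrier of this step?

As drawn, from left to right, this step is an electrocyclic ring opening of a cyclobutenone to a vinylketene.

The answer starts from the reactant, which holds a four-membered ring of the carbons C4, C7, C2 and C5. C7 is the carbonyl carbon of that ring, and its oxygen stands outside the ring. C2 carries one hydrogen and is joined to C5 by the ring's carbon-carbon double bond. C5 carries the chlorine atom. C4 is the saturated ring carbon: it carries a hydrogen and an ethyl group, it is drawn as a stereocentre, and it is bonded to both C7 and C5.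

The two drawings differ in four bonds among these atoms. C7-C4 breaks, and it is the one bond that is lost. No bond forms between atoms that were unconnected in the reactant: the other three changes are changes of order in bonds already present. C7-C2 rises to a double bond. C5-C4 rises to a double bond. C2-C5 drops to a single bond. The carbon-oxygen double bond at C7, the carbon-chlorine bond at C5 and the ethyl group at C4 stand in both drawings.

The product is an open chain. Its new feature at one end is the ketene unit, in which C7 bears two double bonds, one to oxygen and one to C2. At the other end, C4 bears the ethyl group and a hydrogen on a new alkene that also carries the chlorine atom.

Counted from the reactant at its lowest located minimum; in this class one molecule passes through the saddle point; all at B3LYP-D3(BJ)/def2-SVP, geometries and harmonic frequencies too, as an ideal gas at 298.15 K and 1 atm.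

The Gibbs free energy of activation is the electronic barrier plus the changes in zero-point energy and thermal enthalpy, plus the entropy term, which is minus the temperature times the change in entropy.

26.8 kcal/mol in electronic energy, 24.9 kcal/mol in free energy: a correction of -1.9 kcal/mol.

The entropy term alone comes to -0.2 kcal/mol: a single molecule keeps its translation and nearly all its rotation on the way to the saddle point.

Over 606 counted reactions of the class: a median of -1.8 kcal/mol, -2.4 kcal/mol to -1.3 kcal/mol for four in five; here it lies inside that range.

What to try on a further reaction of the class: take off 1.8 kcal/mol, allow a margin of 0.6 kcal/mol; at least four cases in five stayed inside that.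

26.8 kcal/mol less 1.8 kcal/mol leaves 25.0 kcal/mol; computed: 24.9 kcal/mol; the gap, 0.1 kcal/mol, lies inside the margin.

How often such an estimate holds was counted on some computed cases of the class; for further cases it may hold less often.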